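`C[C:9](=[O:6])[O:4][C@@H:5](c1cccc(C#N)c1)[CH3:3]`

Six atoms make up the ring in which the bonds change: H3, C3, C5, O4, C9 and O6. The step as drawn runs `C[C:9](=[O:6])[O:4][C@@H:5](c1cccc(C#N)c1)[CH3:3]>>C[C:9]([OH:6])=[O:4].N#Cc1cccc([CH:5]=[CH2:3])c1`. The step drawn here, read from left to right, is an ester pyrolysis (syn elimination of an acid from a carboxylic or carbonic ester).

Reading the two sides against each other, H3 leaves C3 and ends on O6. The H3-O6 bond forms, the H3-C3 bond breaks and the C5-O4 bond breaks. C3-C5 rises to a double bond, O4-C9 rises to a double bond, and C9-O6 drops to a single bond. One molecule stands on the left and two stand on the right, with one saddle point between them. How high is that saddle point above the reactant, and how many numbers can stand for its height?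

Start with the bare height. The level is ωB97M-V/def2-TZVP//B3LYP-D3(BJ)/def2-SVP in the gas phase and the energies are given in electronic energy, unless something else is named; a barrier is counted from the reactant at its lowest located minimum. For this saddle point the calculation finds a barrier of 50.8 kcal/mol in electronic energy above the reactant at its lowest located minimum at ωB97M-V/def2-TZVP//B3LYP-D3(BJ)/def2-SVP in the gas phase.

Does that number stay when the kind of energy changes? Zero-point energy is the vibrational energy that a molecule keeps even in its lowest state. With this term the step has a barrier of 46.5 kcal/mol in electronic energy with zero-point energy above the reactant at its lowest located minimum at ωB97M-V/def2-TZVP//B3LYP-D3(BJ)/def2-SVP in the gas phase. Going from electronic energy to electronic energy with zero-point energy at B3LYP-D3(BJ)/def2-SVP in the gas phase lowers the barrier, counted from the reactant at its lowest located minimum, by 4.3 kcal/mol.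

Enthalpy is the next kind to ask about. Here the step shows a barrier of 46.5 kcal/mol in enthalpy above the reactant at its lowest located minimum at ωB97M-V/def2-TZVP//B3LYP-D3(BJ)/def2-SVP in the gas phase. Going from electronic energy to enthalpy at B3LYP-D3(BJ)/def2-SVP in the gas phase lowers the barrier, counted from the reactant at its lowest located minimum, by 4.3 kcal/mol.

What does free energy make of the same saddle point? The harmonic treatment yields a barrier of 45.7 kcal/mol in free energy (harmonic, 1 atm) above the reactant at its lowest located minimum at ωB97M-V/def2-TZVP//B3LYP-D3(BJ)/def2-SVP in the gas phase. Going from electronic energy to free energy (harmonic, 1 atm) at B3LYP-D3(BJ)/def2-SVP in the gas phase lowers the barrier, counted from the reactant at its lowest located minimum, by 5.1 kcal/mol.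

And the low modes? Treated after Grimme, they yield a barrier of 46.3 kcal/mol in free energy (low modes after Grimme, 1 atm) above the reactant at its lowest located minimum at ωB97M-V/def2-TZVP//B3LYP-D3(BJ)/def2-SVP in the gas phase. Going from electronic energy to free energy (low modes after Grimme, 1 atm) at B3LYP-D3(BJ)/def2-SVP in the gas phase lowers the barrier, counted from the reactant at its lowest located minimum, by 4.5 kcal/mol.

The standard state is the last choice within this kind of energy. The harmonic treatment now yields a barrier of 45.7 kcal/mol in free energy (harmonic, 1 M) above the reactant at its lowest located minimum at ωB97M-V/def2-TZVP//B3LYP-D3(BJ)/def2-SVP in the gas phase, and the treatment after Grimme yields a barrier of 46.3 kcal/mol in free energy (low modes after Grimme, 1 M) above the reactant at its lowest located minimum at ωB97M-V/def2-TZVP//B3LYP-D3(BJ)/def2-SVP in the gas phase. As shifts, going from electronic energy to free energy (harmonic, 1 M) at B3LYP-D3(BJ)/def2-SVP in the gas phase lowers the barrier, counted from the reactant at its lowest located minimum, by 5.1 kcal/mol. Likewise, going from electronic energy to free energy (low modes after Grimme, 1 M) at B3LYP-D3(BJ)/def2-SVP in the gas phase lowers the barrier, counted from the reactant at its lowest located minimum, by 4.5 kcal/mol.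

What happens when the geometries stay and the method for the energy changes? With the saddle point and the minima on both sides kept as optimised at B3LYP-D3(BJ)/def2-SVP, the barrier in electronic energy above the reactant at its lowest located minimum in the gas phase comes to 44.6 kcal/mol at B3LYP-D3(BJ)/def2-SVP, 46.9 kcal/mol at B3LYP/6-31G(d), 46.7 kcal/mol at B3LYP-D3(BJ)/6-31G(d), 43.4 kcal/mol at B3LYP-D3(BJ)/def2-TZVP and 50.8 kcal/mol at ωB97M-V/def2-TZVP.

How does each of these stand against the level of the geometry itself? For the first of them, in electronic energy in the gas phase, the change from B3LYP-D3(BJ)/def2-SVP to B3LYP/6-31G(d)//B3LYP-D3(BJ)/def2-SVP raises the barrier, counted from the reactant at its lowest located minimum, by 2.3 kcal/mol. For the second, in electronic energy in the gas phase, the change from B3LYP-D3(BJ)/def2-SVP to B3LYP-D3(BJ)/6-31G(d)//B3LYP-D3(BJ)/def2-SVP raises the barrier, counted from the reactant at its lowest located minimum, by 2.1 kcal/mol. For the third, in electronic energy in the gas phase, the change from B3LYP-D3(BJ)/def2-SVP to B3LYP-D3(BJ)/def2-TZVP//B3LYP-D3(BJ)/def2-SVP lowers the barrier, counted from the reactant at its lowest located minimum, by 1.2 kcal/mol.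

Where does the step lead once the ring has opened into its two products?

The path has a reaction energy in electronic energy between the minima at the two ends of the path at B3LYP-D3(BJ)/def2-SVP in the gas phase that comes to 8.8 kcal/mol. The step shows a reaction energy in electronic energy between the minima at the two ends of the path at ωB97M-V/def2-TZVP//B3LYP-D3(BJ)/def2-SVP in the gas phase that comes to 9.4 kcal/mol.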